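Bonds to account for in `COC(=O)C[C:5]#[N+:8][S-:7].c1csc([CH:3]=[CH2:6])c1>>COC(=O)C[C:5]1=[N:8][S:7][C@@H:3](c2cccs2)[CH2:6]1`: C5-C6 and S7-C3 form, C5-N8 goes from triple to double, and C6-C3 drops to a single bond.

As drawn, from left to right, this step is a 1,3-dipolar cycloaddition of a nitrile sulfide to an alkene.

The nitrile sulfide is `COC(=O)C[C:5]#[N+:8][S-:7]`, a chain of three reacting atoms: C5 triple-bonded to N8, and N8 singly bonded to S7. As drawn, N8 carries a formal plus charge and S7 a formal minus charge. C5 bears a methylene group, and that methylene bears a methyl ester, which puts the ester group one carbon away from the reacting chain.

The alkene is `[CH2:6]=[CH:3]c1cccs1`, a vinyl group on a thiophene ring, attached at the ring carbon next to the ring sulfur. C3 is the alkene carbon that bears the thiophene ring and one hydrogen. C6 is the terminal methylene end, with two hydrogens.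

The pairing as drawn: C5, the carbon end of the nitrile sulfide, bonds to the methylene end C6, and S7, the sulfur end, bonds to C3, the carbon with the thiophene ring. No atom leaves, and the product `COC(=O)CC1=NS[C@@H](c2cccs2)C1` holds every atom of both molecules.

What is new in it is a five-membered ring of C5, N8, S7, C3 and C6, with the double bond between C5 and N8 inside the ring and both formal charges gone. C3 now bears S7, C6, the thiophene ring and one hydrogen, and it is drawn as a stereocentre with one defined configuration. C5 keeps its side chain with the ester group.

Gas phase, electronic energies, barriers from the complex of the two partners; the geometries come from B3LYP-D3(BJ)/def2-SVP. Counted from the separated molecules this step's barrier at B3LYP/def2-SVP is 10.6 kcal/mol: the two first bind to a complex 2.0 kcal/mol below them, and it is from that complex that the climb to the saddle point starts; so the barriers here count from it. The depth of the complex is no sharp number here: in a double-zeta basis close partners borrow each other's basis functions, and that lowers both the complex and the transition state by a few kcal/mol against the separated molecules. Between B3LYP/def2-SVP and B3LYP-D3(BJ)/def2-SVP this step's barrier moves by +0.4 kcal/mol: from 12.6 kcal/mol to 13.0 kcal/mol. The class's own record, 667 steps computed alike: a median move of -2.7 kcal/mol, eight of ten from -3.8 kcal/mol to -1.2 kcal/mol: this step lies over the upper end of that span. In eight of ten or more of these steps the class's median, added to the barrier at B3LYP/def2-SVP, gave the barrier at B3LYP-D3(BJ)/def2-SVP to within 1.5 kcal/mol: on a next step of the class computed alike allow for that much. On this step itself 12.6 kcal/mol with the median added gives 9.9 kcal/mol, 3.1 kcal/mol from the 13.0 kcal/mol at B3LYP-D3(BJ)/def2-SVP: outside that allowance; with nothing added the two barriers lie 0.4 kcal/mol apart; this step is itself among the 667 steps counted.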